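On the left of `C/[N:8]=[C:4](\C)[O:6][C:9](=O)c1cccc(Cl)c1>>C[N:8]([C:4](C)=[O:6])[C:9](=O)c1cccc(Cl)c1`, a methyl group sits on N8 and another on C4, and C9 is the carbonyl carbon of a benzoyl group whose ring carries chlorine meta to that carbonyl. As drawn, from left to right, this step is a Mumm rearrangement. The molecule on the left is an acylated imidate: O6 links C4 to C9, and N8 is joined to C4 by a double bond and holds no bond to C9. The molecule on the right is an imide, in which N8 stands between two carbonyl carbons, C4 and C9, with its methyl group as the third substituent. N8-C9 is the new bond of the product side. O6-C9 is gone from that side. C4-O6, a single bond in the reactant, rises to a double bond, and O6 becomes the carbonyl oxygen of an acetyl group. C4-N8 drops to a single bond. O6 ends with one carbon partner where it had two, and N8 with three where it had two. At C9, the single bond to oxygen on the left gives way to a single bond to nitrogen on the right. No formal charge stands on either side, and the two molecules are isomers, one on each side of the arrow. Geometries, harmonic frequencies and energies are all computed at B3LYP-D3(BJ)/def2-SVP in the gas phase; for both reaction energies the reactant side's energy is taken off the product side's: a difference between the reactant and the product, each at its lowest located minimum; in this class one molecule becomes another. The correction of this step is +0.9 kcal/mol: its reaction energy is -15.9 kcal/mol in electronic energy and -15.0 kcal/mol with zero-point energy. The correction is a change in zero-point energy, the energy that every vibration keeps even at absolute zero: as many molecules leave as entered, and what changes is how stiff the vibrations are. Across all classes, over 14,077 computed steps in which one molecule becomes another (none larger than 26 non-hydrogen atoms), the corrections have their median at 0.0 kcal/mol; -0.9 kcal/mol to +1.8 kcal/mol holds four in five; where no class is known, nothing is added to the electronic reaction energy; keep a margin of 1.8 kcal/mol. Within the class, over 147 counted steps, the correction has its median at +0.9 kcal/mol; +0.4 kcal/mol to +1.1 kcal/mol holds four of five; the step told here stands inside that range. Knowing the class sharpens the estimate: add 0.9 kcal/mol to the electronic reaction energy of a further step to reach the one with zero-point energy, margin 0.5 kcal/mol, as far as that range reaches from the median; both margins are on the correction between the two kinds of energy, neither on the level's own error. This step by the coarser rule: -15.9 kcal/mol unchanged, against -15.0 kcal/mol from the calculation, a gap of 0.9 kcal/mol, inside that rule's margin of 1.8 kcal/mol. With the class's median, -15.9 kcal/mol plus 0.9 kcal/mol, the estimate for this step, -15.0 kcal/mol, meets the computed value to the tenth; the nearer estimate is the class's.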